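What has to be known about `C[Si](C)(C)C[CH2:6][CH2:9][S@:8](C)=[O:5]>>C[S:8][OH:5].C[Si](C)(C)C[CH:6]=[CH2:9]`? On seeing these structures, the forecaster thought of a single cyclic step with no intermediate. The step drawn here, read from left to right, is a sulfoxide syn elimination. As drawn, H6-O5 forms, while H6-C6 and C9-S8 break. The forecaster pictured O5 taking H6 from C6 as C9-S8 gave way.

What would such a step cost? The forecaster reasoned that the barrier would pay for the partial rupture of two single bonds. It also reasoned that the new H6-O5 bond and the growing pi bond between C6 and C9 would pay part of that back. Next, the groups: C6 carries a trimethylsilylmethyl group, and S8 carries a methyl group. The forecaster argued that the carbon-silicon bond beside the forming double bond should stabilise the transition state somewhat. The forecaster judged the methyl group on S8 to be neutral in its effect. The forecaster concluded that the silicon group should put the barrier toward the low end of the range it had in mind.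

And the shape of the saddle point? The forecaster assumed that the hydrogen transfer would be fairly synchronous with the cleavage of C9-S8. H6 was expected to stand roughly midway between C6 and O5, with a length guessed for each of its two bonds. Bond breaking and bond forming should both have come to about the middle of their change, and the transition state should therefore sit centrally on the path.

What, then, happens to the hydrogen in the calculation? The bond to C6 begins with H6-C6 at 1.10 Å at the reactant end of the path, and the saddle point has H6-C6 at 1.32 Å at the transition state. The forecast of 1.35 Å for H6-C6 came out 0.03 Å too long, which counts as a hit. For the bond to O5, the reference is H6-O5 at 0.98 Å at the product end of the path. The optimised saddle point has H6-O5 at 1.30 Å at the transition state. The forecast of 1.25 Å for H6-O5 came out 0.05 Å too short, which counts as a hit. The bond to sulfur shows C9-S8 at 1.85 Å at the reactant end of the path and C9-S8 at 2.42 Å at the transition state.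

Lengths leave a question open: how much of each bond remains at the saddle point? Here by bond order is meant the Wiberg bond order in the IAO basis, by charge the IAO charge, at B3LYP-D3(BJ)/def2-SVP. The computed structure has a bond order of 0.48 for H6-C6 at the transition state, a bond order of 0.40 for H6-O5 and a bond order of 0.41 for C9-S8. The bond order of C9-S8 at the transition state, 0.41, is smaller than that of H6-C6, 0.48. Between the two carbons stands a bond order of 1.36 for C6-C9 at the transition state. And measured against the whole change? The three forming and breaking bonds have made 51% of their change in bond order on average. H6-O5, H6-C6 and C9-S8 are about equally far along at the transition state. The path has a single stage. The blind forecast that the transition state would be central holds: the saddle point is central.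

Where does the charge sit meanwhile? The sulfur atom carries a charge of 1.03 e on S8 at the reactant end of the path and then a charge of 0.63 e on S8 at the transition state. The oxygen atom carries a charge of -0.88 e on O5 at the reactant end of the path and then a charge of -0.69 e on O5 at the transition state.

That leaves the energy, and a convention has to come with it: unless something else is named, an energy here is an electronic energy at ωB97X-D/def2-TZVP on geometries from B3LYP-D3(BJ)/def2-SVP in the gas phase, and a barrier is counted from the minimum at the reactant end of the path. The balance of the whole step is a reaction energy in electronic energy between the minima at the two ends of the path at ωB97X-D/def2-TZVP//B3LYP-D3(BJ)/def2-SVP in the gas phase that comes to 10.8 kcal/mol. What remains is the height of the saddle point, and the calculation gives a barrier in electronic energy above the minimum at the reactant end of the path at ωB97X-D/def2-TZVP//B3LYP-D3(BJ)/def2-SVP in the gas phase that comes to 35.7 kcal/mol. The blind forecast of 27.0 kcal/mol for the barrier in electronic energy above the minimum at the reactant end of the path at ωB97X-D/def2-TZVP//B3LYP-D3(BJ)/def2-SVP in the gas phase came out 8.7 kcal/mol too low.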